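What exactly changes in this bicyclic compound, atom by atom, and what stands on each side of the arrow?

Start by reading the groups off the drawing, `COC(=O)[C@]1(SC)C[C@@:5]2(C)[N:3]=[CH:6][C@@H:9]1[N:4]=[N:7]2>>COC(=O)[C@]1(SC)C[C:5](C)=[N:3][CH:6]=[CH:9]1.[N:4]#[N:7]`: C5 carries a methyl group, C9 carries a hydrogen, and the ring carbon next to C9 carries both the ester group and a methylthio group.

The step drawn here, read from left to right, is a retro-Diels-Alder loss of dinitrogen from the bicyclic adduct of an azine and an alkene.

On the left stands one molecule, with C5 and C9 as its bridgeheads. Three bridges link them. One runs through N3 and C6, which share a double bond, with N3 bonded to C5 and C6 bonded to C9. Another runs through N7 and N4, which also share a double bond, with N7 bonded to C5 and N4 bonded to C9. The third runs through a methylene carbon bonded to C5 and the carbon with the ester group, which is bonded to C9.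

On the right stand two molecules. One is dinitrogen, made up of N4 and N7. The other has a single ring of six atoms, five carbons and one nitrogen.

Two bonds break: C5-N7 and N4-C9. No pair of atoms that was apart on the left is bonded on the right. Among the atoms that stay bonded, C5-N3 rises to a double bond, C6-N3 drops to a single bond, and C9-C6 rises to a double bond. N7-N4 is drawn double on the left and triple on the right.

C5 ends with the methyl group, the methylene carbon and N3 as its neighbours. C9 ends with a hydrogen, C6 and the carbon with the ester group.

Both levels are run on one set of geometries, from B3LYP-D3(BJ)/def2-SVP; by reaction energy is meant the difference between the separate, relaxed molecules of the two sides; the energies are electronic, in the gas phase.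

For this step the calculation gives a reaction energy of -35.2 kcal/mol at B3LYP-D3(BJ)/def2-SVP and of -37.5 kcal/mol at ωB97M-V/def2-TZVP: the reaction energy shifts by -2.3 kcal/mol.

For this class (538 counted steps), the shift has its median at -3.1 kcal/mol; -3.6 kcal/mol to -2.4 kcal/mol holds eight of ten; this step is among those counted and lies over that span.

Given a further step of the class, its reaction energy at B3LYP-D3(BJ)/def2-SVP less 3.1 kcal/mol stands for the one at ωB97M-V/def2-TZVP, give or take 0.7 kcal/mol (how far the span above reaches from its median); such a margin covers the move from one level to the other and says nothing of the error left at the second.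

On this step: -35.2 kcal/mol less 3.1 kcal/mol gives -38.3 kcal/mol; the value computed at ωB97M-V/def2-TZVP is -37.5 kcal/mol; 0.8 kcal/mol apart, outside the margin.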